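`[CH-:7]=[NH2+:3].C=N[CH:9]([NH2:5])[CH2:6]C`

Let us write down what has to happen. C7-H5 and C7-C6 are the new bonds, while H5-N5 and C6-C9 break. In the same step C7-N3 drops to a single bond and C9-N5 rises to a double bond.

On the board we have `[CH-:7]=[NH2+:3]`, with the negative formal charge on C7 and the positive one on N3, and `C=N[CH:9]([NH2:5])[CH2:6]C`. In that second molecule C9 is bonded to N5, to C6 and to another nitrogen, which carries a double bond to a terminal carbon. We finish with `[H]/[N:5]=[CH:9]/N=C` and `C[CH2:6][CH2:7][NH2:3]`. H5 has gone from N5 to C7, and C6 has gone from C9 to C7, so one carbon receives both.

The saddle point and the minima on both sides are optimised at B3LYP-D3(BJ)/def2-SVP in the gas phase. At that saddle point, five of the six named atoms form a ring, and a bond that changes lies outside it. Every other level we look at here is a single point on those geometries.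

So what do we want to ask? How high is the barrier at each level, what is the reaction energy at each, and how far apart do the levels stand for this one saddle point?

What follows is electronic energy at B3LYP-D3(BJ)/def2-SVP in the gas phase wherever nothing else is named, with each barrier counted from the separated molecules. We begin with the level of the geometry itself. The calculation finds a barrier in electronic energy above the separated molecules at B3LYP-D3(BJ)/def2-SVP in the gas phase that comes to 44.6 kcal/mol. Beside it stands a -39.0 kcal/mol reaction energy in electronic energy between the separate, relaxed molecules of the two sides at B3LYP-D3(BJ)/def2-SVP in the gas phase.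

Now we keep the basis set and write B3LYP/def2-SVP on the board, still on the same geometries. Here we arrive at a barrier in electronic energy above the separated molecules at B3LYP/def2-SVP//B3LYP-D3(BJ)/def2-SVP in the gas phase that comes to 50.0 kcal/mol. For the two sides of the step we now have a -40.1 kcal/mol reaction energy in electronic energy between the separate, relaxed molecules of the two sides at B3LYP/def2-SVP//B3LYP-D3(BJ)/def2-SVP in the gas phase. What does the dispersion term do to the barrier? At B3LYP-D3(BJ)/def2-SVP, in electronic energy, the D3(BJ) dispersion term lowers the barrier, counted from the separated molecules, by 5.4 kcal/mol.

Next we change functional and basis set at once and write M06-2X/def2-TZVP on the board, still on the same geometries. This single point brings us to a barrier in electronic energy above the separated molecules at M06-2X/def2-TZVP//B3LYP-D3(BJ)/def2-SVP in the gas phase that comes to 52.1 kcal/mol. With it comes a -38.2 kcal/mol reaction energy in electronic energy between the separate, relaxed molecules of the two sides at M06-2X/def2-TZVP//B3LYP-D3(BJ)/def2-SVP in the gas phase. How far does this barrier stand from the one at the level of the geometry? In electronic energy in the gas phase, the change from B3LYP-D3(BJ)/def2-SVP to M06-2X/def2-TZVP//B3LYP-D3(BJ)/def2-SVP raises the barrier, counted from the separated molecules, by 7.5 kcal/mol.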